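`COC(=O)[C:8]1=[C:7](C(F)(F)F)[N:10](C)[C:4](=[O:1])[C:6]1=O>>COC(=O)[C:8](/[C:7](C(F)(F)F)=[N:10]/C)=[C:6]=O.[C-:4]#[O+:1]`

`COC(=O)[C:8]1=[C:7](c2cccc(Cl)c2)[N:10](C)[C:4](=[O:1])[C:6]1=[O:2]>>COC(=O)[C:8](/[C:7](c1cccc(Cl)c1)=[N:10]/C)=[C:6]=[O:2].[C-:4]#[O+:1]`

The two reactions drawn here belong to one class: read from left to right, each is a loss of carbon monoxide from a pyrrole-2,3-dione to an imidoylketene.

The single change: C7 carries a trifluoromethyl group in the trifluoromethyl member and a 3-chlorophenyl group in the 3-chlorophenyl member, attached through a ring carbon of the aryl group with the chlorine meta to that point. Everything else in the two drawings is the same. Each reactant is a five-membered ring made of C8, C7, N10, C4 and C6. C8 and C7 share a double bond, and C8 also holds a methyl ester. N10 holds a methyl group. C4 and C6 are neighbouring ring carbonyl carbons, with O1 on C4.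

In both members two bonds break, N10-C4 and C4-C6, and no new bond forms between atoms that were apart. C4 leaves the ring with O1, and C4-O1 rises to a triple bond. In what remains, N10-C7 rises to a double bond, C6-C8 rises to a double bond and C8-C7 drops to a single bond. The varied group stays on C7. No bond to C7 breaks, but C7 sits next to N10, the atom that loses C4, and both of its ring bonds change order. The products are carbon monoxide and an open-chain imidoylketene: C6 is the ketene carbon, C8 holds the ester, and C7 holds the varied group and the imine nitrogen N10 with its methyl group.

All barriers here come from one level, B3LYP-D3(BJ)/def2-SVP, in the gas phase; for either member a barrier is the height above the reactant at its lowest located minimum; at 1.0 kcal/mol or less a gap counts as too close to call; no structure is optimised anew for the other kind of energy: geometries and harmonic frequencies are those of B3LYP-D3(BJ)/def2-SVP; a free energy here means 298.15 K and an ideal gas at 1 atm for every molecule.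

The trifluoromethyl member's barrier stands at 43.3 kcal/mol and the 3-chlorophenyl member's at 45.4 kcal/mol in electronic energy; between the two lies a gap of 2.1 kcal/mol, the trifluoromethyl member being the lower.

In free energy one finds a barrier of 39.3 kcal/mol for the trifluoromethyl member and of 41.1 kcal/mol for the 3-chlorophenyl member, a gap of 1.8 kcal/mol with the trifluoromethyl member as the lower.

The barriers move by -4.0 kcal/mol for the trifluoromethyl member and by -4.3 kcal/mol for the 3-chlorophenyl member between electronic energy and free energy; taken as the 3-chlorophenyl member's barrier less the trifluoromethyl member's, the gap is +2.1 kcal/mol in electronic energy and +1.8 kcal/mol in free energy, a move of 0.3 kcal/mol.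

Over 202 counted pairs, made of 139 reactions of this class, a gap moves by 0.3 kcal/mol in the median where a barrier moves by 4.6 kcal/mol (sizes alone), and by 0.8 kcal/mol or less in eight pairs of ten; the order that is called in electronic energy, in 139 pairs, stands in free energy in 133, is turned round in none and is too close to call in 6; the count takes in this pair too.

Should a further pair of this class come up, what the gap is in electronic energy serves as the estimate in free energy, and eight of ten stay within 0.8 kcal/mol of that; the barriers themselves move at least twice as far: 4.6 kcal/mol in the median against 0.3 kcal/mol; what is counted is what the change of the kind of energy does to a pair's gap, not the error of the harmonic treatment.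

Worked on this pair: a move of 0.3 kcal/mol, within the allowance of 0.8 kcal/mol; the trifluoromethyl member has the lower barrier in electronic energy and in free energy alike: the order holds.

How often such an estimate holds was counted on some computed cases of the class; for further cases it may hold less often.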